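Note to self, so I can redo this one from the structures alone. Start from the drawing. In `[CH2-:3][N+:4]#[C:6]c1ccccc1` a phenyl ring sits directly on C6, C6 is triple-bonded to N4, which carries the formal plus charge, and N4 in turn holds C3, a methylene end with the formal minus charge. C3 bears two hydrogens and no other group. In `O=C1[CH:5]=[CH:9]CO1` the reacting carbons are C9 and C5, the two ends of the ring double bond, each with one hydrogen. The ring of this partner has five atoms and holds an ester group. C5 stands right next to the carbonyl carbon of that ester group; C9 stands next to the ring methylene, which is bonded to the ring oxygen.

The step as drawn: `c1ccc([C:6]#[N+:4][CH2-:3])cc1.O=C1OC[CH:9]=[CH:5]1>>O=C1OC[C@@H:9]2[C:6](c3ccccc3)=[N:4][CH2:3][C@H:5]12`.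

The step drawn here, read from left to right, is a 1,3-dipolar cycloaddition of a nitrile ylide to an alkene.

Reading the two sides against each other, C6 ends up bonded to C9 and C3 to C5, so the two new bonds are C6-C9 and C3-C5. C9-C5 drops to a single bond, and C6-N4 drops from a triple to a double bond. The formal charges are gone on the right-hand side, and C6 still carries the phenyl ring. C3, N4, C6, C9 and C5 now make up a new ring, which shares C9 and C5 with the ester ring.

Now the path, starting from the reactant end. The setting, unless another is named: electronic energy, B3LYP-D3(BJ)/def2-SVP, the gas phase, with a barrier measured from the complex of the two partners. Also, bond orders are Wiberg bond orders in the IAO basis.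

Keep an eye on C6 and C9, and on C3 and C5. 25% of the way along the stretch of the path in which the bonds change, the electronic energy at B3LYP-D3(BJ)/def2-SVP in the gas phase lies 5.4 kcal/mol above the complex of the two partners; C6-C9 measures 2.54 Å (bond order 0.14), C3-C5 measures 2.85 Å (0.08).

Where does the transition state lie? The transition state comes at 42% of the stretch of the path in which the bonds change.

How high does it stand? The climb to the saddle point comes out as a barrier of 6.6 kcal/mol above the complex of the two partners, in electronic energy at B3LYP-D3(BJ)/def2-SVP in the gas phase. Beside it stands a barrier of 8.0 kcal/mol above the complex of the two partners, in electronic energy at ωB97M-V/def2-TZVP//B3LYP-D3(BJ)/def2-SVP in the gas phase.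

The path runs in one stage.

How far have the two forming bonds come at the transition state? At the transition state the two forming bonds stand, on average, at 23% of their change in bond order; under 40% counts as early and over 60% as late, so it is early; the per cent of the stretch measures something else, the place on the way.

Then C6-C9 and C3-C5 once more. 50% of the way along the stretch of the path in which the bonds change, the electronic energy at B3LYP-D3(BJ)/def2-SVP in the gas phase lies 5.9 kcal/mol above the complex of the two partners; C6-C9 measures 2.23 Å (bond order 0.37), C3-C5 measures 2.49 Å (0.26).

The path goes on beyond the point at 50% of that stretch: the energy there is still 67.0 kcal/mol above the minimum at the product end of the path. The calculation finds a reaction energy that comes to -61.1 kcal/mol between the minima at the two ends of the path, in electronic energy at B3LYP-D3(BJ)/def2-SVP in the gas phase. For steps of this kind the more reliable ωB97M-V/def2-TZVP puts the reaction energy about 8 kcal/mol lower than B3LYP-D3(BJ)/def2-SVP does, which would make it about -69 kcal/mol for this step.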